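Start with what is drawn. The reactant `Br[c:9]1c[c:2]([O:4][CH2:12][CH:8]=[CH2:11])[cH:3][cH:1][cH:10]1` is a benzene ring that carries a bromine on C9 and an allyloxy group on C2. O4 links C2 to the methylene C12, C12 is joined to C8, and C8 has a double bond to the terminal carbon C11. C3 is the ring carbon next to C2. It bears a hydrogen, and its other neighbour is C1, which is followed by C10 and then C9 with the bromine. The product `Br[C:9]1=C[C:2](=[O:4])[C@@H:3]([CH2:11][CH:8]=[CH2:12])[CH:1]=[CH:10]1` has the allyl group on C3.

Reading one structure against the other gives the bond changes. C3-C11 forms and O4-C12 breaks. C2-O4 rises to a double bond, and C12-C8 rises to a double bond, while C8-C11 drops to a single bond. The allyl chain is thus turned end for end, and the carbon that was its free terminus is now attached to the ring. C3 keeps its hydrogen and becomes a stereocentre, and the six-membered carbocycle is left as a dienone.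

At the saddle point the atoms C2, C3, C11, C8, C12 and O4 form a ring, a chair in the optimised structure, and a bond that changes lies outside that ring.

How high is the climb to this saddle point? From which starting point is it counted? And how does the answer depend on the method applied to the same geometries?

A convention comes before any energy: the level is ωB97M-V/def2-TZVP//B3LYP-D3(BJ)/def2-SVP in the gas phase and the energies are given in electronic energy, unless something else is named; a barrier is counted from the reactant at its lowest located minimum. On that footing the calculation gives a barrier in electronic energy above the reactant at its lowest located minimum at ωB97M-V/def2-TZVP//B3LYP-D3(BJ)/def2-SVP in the gas phase that comes to 40.0 kcal/mol.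

Next, the starting point. The path itself ends on the reactant side in a minimum, and counting from it yields a barrier in electronic energy above the minimum at the reactant end of the path at ωB97M-V/def2-TZVP//B3LYP-D3(BJ)/def2-SVP in the gas phase that comes to 40.0 kcal/mol.

Then the method. Keeping the structures of the saddle point and of the minima on both sides as B3LYP-D3(BJ)/def2-SVP gave them, the barrier in electronic energy above the reactant at its lowest located minimum in the gas phase is 34.1 kcal/mol at B3LYP-D3(BJ)/def2-SVP, 35.8 kcal/mol at B3LYP/6-31G(d), 32.0 kcal/mol at B3LYP-D3(BJ)/def2-TZVP, 41.0 kcal/mol at M06-2X/def2-TZVP and 40.0 kcal/mol at ωB97M-V/def2-TZVP. Three shifts are worth spelling out. Set against B3LYP-D3(BJ)/def2-SVP, B3LYP/6-31G(d)//B3LYP-D3(BJ)/def2-SVP raises the barrier, counted from the reactant at its lowest located minimum, by 1.7 kcal/mol, both in electronic energy in the gas phase. Set against B3LYP-D3(BJ)/def2-SVP, B3LYP-D3(BJ)/def2-TZVP//B3LYP-D3(BJ)/def2-SVP lowers the barrier, counted from the reactant at its lowest located minimum, by 2.1 kcal/mol, both in electronic energy in the gas phase. Set against B3LYP-D3(BJ)/def2-SVP, M06-2X/def2-TZVP//B3LYP-D3(BJ)/def2-SVP raises the barrier, counted from the reactant at its lowest located minimum, by 6.9 kcal/mol, both in electronic energy in the gas phase.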